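`N#[C:5][NH:6]/[C:1](N)=[N:4]/N`

The ring of four atoms at the saddle point of this step is made up of C1, N4, C5 and N6, and the reaction that passes through it is drawn as `N#[C:5][NH:6]/[C:1](N)=[N:4]/N>>[H]/[N:6]=[C:1](\N)[N:4](N)[C:5]#N`. This step is classed by the bonds that change in it: a carbon-nitrogen bond forms, a carbon-nitrogen bond breaks, a carbon-nitrogen single bond becomes a double bond and a carbon-nitrogen double bond becomes a single bond; the other members are steps that start from one molecule, taken from a public data set and computed anew, that share this pattern. For the class it counts which bonds change and which of them share an atom, nothing else in the molecule; no member has more than 9 non-hydrogen atoms. The reactant is an open-chain molecule in which the atoms run from the cyano group through N6 to C1 and on to N4. C5 is the carbon of the cyano group, and its single bond to the rest of the molecule runs to N6. N6 carries one hydrogen and is joined to C1 by a single bond. C1 bears an amino group and a double bond to N4. N4 carries a second amino group, joined through a nitrogen-nitrogen single bond, and has no hydrogen of its own. N4 and N6 are both bonded to C1 and are not bonded to each other. In the step, N4-C5 forms and N6-C5 breaks. N6-C1 rises to a double bond, and C1-N4 drops to a single bond. In the product, N4 bears the cyano group, its amino group and a single bond to C1, while N6 bears its hydrogen and the double bond to C1. B3LYP-D3(BJ)/def2-SVP, gas phase, for energies, geometries and harmonic frequencies alike; in this class one molecule passes through the saddle point, and both barriers count from the minimum at the reactant end of the path. The zero-point energy is the vibrational energy left at absolute zero; the saddle point's share less the starting point's is added to the electronic barrier. For this step the calculation gives 38.7 kcal/mol in electronic energy and 37.6 kcal/mol with zero-point energy: its correction is -1.1 kcal/mol. Counted over 76 of the class's steps, the correction has a median of -2.2 kcal/mol; the middle four fifths reach from -3.1 kcal/mol to -1.5 kcal/mol; the step told here lies over that range. An estimate for a further step of the class: its electronic barrier with 2.2 kcal/mol taken off, give or take 0.9 kcal/mol; at least four counted steps in five bear that out. Checked on this step itself: 36.5 kcal/mol from the rule, 37.6 kcal/mol from the calculation, a distance of 1.1 kcal/mol, outside the margin.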